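The two reactants can be read directly from their drawings. In `[CH:4]#[N+:2][O-:5]` a carbon that carries one hydrogen, C4, is triply bonded to a positively charged nitrogen, N2, which in turn holds a negatively charged oxygen, O5. In `CC(=O)O[CH:7]=[C:8](C)C` the double bond C8-C7 is unevenly dressed: C7 bears one hydrogen and the oxygen of an acetate group, while C8 bears two methyl groups. The product `CC(=O)O[C@H:7]1[O:5][N:2]=[CH:4][C:8]1(C)C` shows how the two are joined. The bond C4-C8 forms, so the carbon end of the three-atom unit meets the dimethyl-substituted carbon. The bond O5-C7 forms, so the oxygen end meets the carbon that holds the acetate. As drawn, C4-N2 drops to a double bond and C8-C7 drops to a single bond. C7 ends with two oxygen neighbours and is a stereocentre in the product, and C8 becomes a quaternary carbon next to C4.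

At the saddle point the reacting atoms form a ring of five atoms: C4, N2, O5, C7 and C8. This saddle point and the minima on both sides of it were optimised at B3LYP-D3(BJ)/def2-SVP in the gas phase, and every other level discussed below is a single point on those structures.

Two questions are then open for this case. What does the choice of level do to the barrier of this one step? And how high is the barrier at each level? To fix the convention, energies are given in electronic energy at B3LYP-D3(BJ)/def2-SVP in the gas phase, unless something else is named, and a barrier is counted from the separated molecules.

The shifts are taken up before the barriers, starting with the level that shares the exchange-correlation part of the reference. For this saddle point, set against B3LYP-D3(BJ)/def2-SVP, B3LYP/6-31G(d)//B3LYP-D3(BJ)/def2-SVP raises the barrier, counted from the separated molecules, by 4.9 kcal/mol, both in electronic energy in the gas phase. With the triple-zeta basis set in its place, set against B3LYP-D3(BJ)/def2-SVP, B3LYP-D3(BJ)/def2-TZVP//B3LYP-D3(BJ)/def2-SVP raises the barrier, counted from the separated molecules, by 2.3 kcal/mol, both in electronic energy in the gas phase. For the remaining level, set against B3LYP-D3(BJ)/def2-SVP, PBE0-D3(BJ)/def2-TZVP//B3LYP-D3(BJ)/def2-SVP raises the barrier, counted from the separated molecules, by 2.4 kcal/mol, both in electronic energy in the gas phase.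

The barriers themselves come next, in the same sequence. The reference calculation yields a barrier of 12.8 kcal/mol in electronic energy above the separated molecules at B3LYP-D3(BJ)/def2-SVP in the gas phase. The single point of the second level returns a barrier of 17.7 kcal/mol in electronic energy above the separated molecules at B3LYP/6-31G(d)//B3LYP-D3(BJ)/def2-SVP in the gas phase. Next stands a barrier of 15.1 kcal/mol in electronic energy above the separated molecules at B3LYP-D3(BJ)/def2-TZVP//B3LYP-D3(BJ)/def2-SVP in the gas phase. The series closes with a barrier of 15.2 kcal/mol in electronic energy above the separated molecules at PBE0-D3(BJ)/def2-TZVP//B3LYP-D3(BJ)/def2-SVP in the gas phase.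

How does the energy of the ring product relate to that of the separated reactants at these four levels? The reference calculation has a reaction energy in electronic energy between the separate, relaxed molecules of the two sides at B3LYP-D3(BJ)/def2-SVP in the gas phase that comes to -43.9 kcal/mol. The second level has a reaction energy in electronic energy between the separate, relaxed molecules of the two sides at B3LYP/6-31G(d)//B3LYP-D3(BJ)/def2-SVP in the gas phase that comes to -41.9 kcal/mol. The third has a reaction energy in electronic energy between the separate, relaxed molecules of the two sides at B3LYP-D3(BJ)/def2-TZVP//B3LYP-D3(BJ)/def2-SVP in the gas phase that comes to -40.5 kcal/mol. The fourth has a reaction energy in electronic energy between the separate, relaxed molecules of the two sides at PBE0-D3(BJ)/def2-TZVP//B3LYP-D3(BJ)/def2-SVP in the gas phase that comes to -48.3 kcal/mol.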